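What stands on the reacting atoms of `[C-:9]#[O+:1].[H]/N=C\[C:8](=O)[N:2](C)C>>[H]/N=C\[C:8](=O)[C:9](=[O:1])[N:2](C)C`? One molecule is carbon monoxide: C9 is triply bonded to O1 and bears the formal negative charge, and O1 bears the formal positive one. The other molecule is an amide. Its carbonyl carbon C8 carries the carbonyl oxygen, the nitrogen N2 and an imine carbon, and N2 bears two methyl groups. The imine carbon has one hydrogen and is doubly bonded to a nitrogen that has one hydrogen too.

Which kinds of bond change? In this step a carbon-carbon bond forms, a carbon-nitrogen bond forms, a carbon-nitrogen bond breaks and a carbon-oxygen triple bond becomes a double bond; the steps of its class, steps that start from two molecules, taken from a public data set and computed anew, all share this pattern of bonds between the same elements. Of a structure only the changing bonds, and which of them have an atom in common, decide on membership; 10 non-hydrogen atoms is the largest member's size.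

Between which atoms do these changes run? N2-C8 breaks, C8-C9 forms and N2-C9 forms in the same step, which places C9 between C8 and N2. C9-O1 drops to a double bond. At the saddle point C8, C9 and N2 form a three-membered ring, and O1 lies outside it.

What does each reacting carbon bear in the product? C9 is now an amide carbonyl carbon, holding O1 and N2. C8 is now a ketone carbonyl carbon, bonded to C9 and the imine carbon.

Barriers from the separated molecules, in electronic energy, in the gas phase, on geometries optimised at B3LYP-D3(BJ)/def2-SVP.

This step's barrier reads 52.6 kcal/mol at B3LYP-D3(BJ)/def2-SVP and 59.7 kcal/mol at ωB97M-V/def2-TZVP, a move by +7.1 kcal/mol. The 68 steps of its class computed alike show +8.7 kcal/mol in the median for that change, eight of ten between +6.4 kcal/mol and +11.5 kcal/mol: this step lies inside that span. The rule to carry over to a next step of this class computed alike: barrier at B3LYP-D3(BJ)/def2-SVP plus the class's median gives the barrier at ωB97M-V/def2-TZVP, within 2.8 kcal/mol for eight of ten or more of the steps counted. This step's own barriers, 52.6 kcal/mol at B3LYP-D3(BJ)/def2-SVP and 59.7 kcal/mol at ωB97M-V/def2-TZVP, differ by 7.1 kcal/mol; once the median is added the distance is 1.6 kcal/mol (the sum: 61.3 kcal/mol): within the allowance. This step is one of the 68 steps counted.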